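`CC(C)(C)[N+:2]([B-:9](Cl)(Cl)[CH2:7][CH:6]=[CH2:3])=[CH2:1]>>CC(C)(C)[N:2]([B:9](Cl)Cl)[CH2:1][CH2:3][CH:6]=[CH2:7]`

`Cl[B-:9](Cl)([CH2:7][CH:6]=[CH2:3])[N+:2](C1CC1)=[CH2:1]>>Cl[B:9](Cl)[N:2](C1CC1)[CH2:1][CH2:3][CH:6]=[CH2:7]`

Read from left to right, both reactions drawn here are of one class: each is a transfer of the allyl group from boron to the imine carbon within the adduct of an allylborane with an imine, over a ring of six, giving an aminoborane.

What stays the same in both reactions is the reacting core. In the tert-butyl member and in the cyclopropyl member alike, boron B9 carries two chlorines and an allyl group, bonded through its end carbon C7, with C6 next along the chain and C3 at the alkene end. B9 is also bonded to N2, the nitrogen of an imine whose carbon C1 is a methylene doubly bonded to N2. As drawn, boron has a formal minus charge and nitrogen a formal plus charge. In the same step, the new carbon-carbon bond C3-C1 forms and C7-B9 breaks. C3-C6 drops to a single bond, C6-C7 rises to a double bond, and N2-C1 drops to a single bond. The one group that is changed sits on N2: a tert-butyl group in the tert-butyl member, a cyclopropyl group in the cyclopropyl member. That puts it on a ring atom, one bond from C1, where the new bond forms, and one bond from B9, where the old bond breaks. In each product, N2 carries this group, B9 with its two chlorines, and a four-carbon chain running C1, C3, C6, C7 and ending in a terminal alkene. Neither product has formal charges.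

A barrier means, for both members, the height above the reactant at its lowest located minimum; each structure is the one optimised at B3LYP-D3(BJ)/def2-SVP, whatever the level of its energy; all barriers here are electronic energies in the gas phase; at 1.0 kcal/mol or less a gap counts as too close to call. Each member's transition state is a boat; the chair paths are not compared here.

The tert-butyl member comes to a barrier of 16.1 kcal/mol at B3LYP-D3(BJ)/def2-SVP, the cyclopropyl member to one of 13.8 kcal/mol: the cyclopropyl member has the lower barrier, by 2.3 kcal/mol.

For the tert-butyl member the barrier at ωB97M-V/def2-TZVP is 21.1 kcal/mol, for the cyclopropyl member it is 17.5 kcal/mol; the gap is 3.6 kcal/mol, and the lower barrier is the cyclopropyl member's.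

Set against B3LYP-D3(BJ)/def2-SVP, ωB97M-V/def2-TZVP moves the tert-butyl member's barrier by +5.0 kcal/mol and the cyclopropyl member's by +3.7 kcal/mol; taken as the cyclopropyl member's barrier less the tert-butyl member's, the gap is -2.3 kcal/mol at B3LYP-D3(BJ)/def2-SVP and -3.6 kcal/mol at ωB97M-V/def2-TZVP, a move of 1.3 kcal/mol.

Over 213 counted pairs, made of 158 reactions of this class, the same change of level moves a barrier by 3.8 kcal/mol in the median and a pair's gap by 0.5 kcal/mol, sizes without sign; eight of ten gaps move by 0.9 kcal/mol or less; of the 136 pairs whose gap is called at B3LYP-D3(BJ)/def2-SVP, the order at ωB97M-V/def2-TZVP is the same in 130, the reverse in none and too close to call in 6; this pair is one of those counted.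

Should a further pair of this class come up, what the gap is at B3LYP-D3(BJ)/def2-SVP serves as the estimate at ωB97M-V/def2-TZVP, and eight of ten stay within 0.9 kcal/mol of that; a barrier by itself moves by 3.8 kcal/mol in the median, at least twice as far as a gap (0.5 kcal/mol); what is counted is what the change of level does to a pair's gap, not the error of either level.

This pair's gap moves by 1.3 kcal/mol, beyond the allowance of 0.9 kcal/mol; the order of the two holds, with the cyclopropyl member the lower at B3LYP-D3(BJ)/def2-SVP as at ωB97M-V/def2-TZVP.

How often such an estimate holds was counted on some computed cases of the class; for further cases it may hold less often.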